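Start at the reactant end of the path and accept only what the drawing shows: `c1ccc([CH:2]=[N+:6]=[N-:7])cc1.CC[C:9]#[CH:4]>>CC[C:9]1=[CH:4][C@H:2](c2ccccc2)[N:6]=[N:7]1`. As drawn, from left to right, this step is a 1,3-dipolar cycloaddition of a diazo compound to an alkyne.

In the left-hand molecule, C2 carries a phenyl ring and one hydrogen and is drawn double-bonded to N6. N6 bears the formal positive charge, and N7, at the end of the chain, bears the formal negative charge. In the right-hand molecule, C4 and C9 share a triple bond; C4 carries a hydrogen and C9 an ethyl group.

Now check the other side of the arrow. The drawn product holds a ring of five atoms, running from C9 to C4, C2, N6 and N7 and back to C9. Count what that demands. Two bonds form: C2-C4 and N7-C9. C2-N6 drops to a single bond. C4-C9 is drawn triple on the left and double on the right. N7-N6 is drawn double on both sides. The formal charges on N6 and N7 are gone in the product, and C2 there has four neighbours: its hydrogen, the phenyl ring, N6 and C4.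

A drawing carries no energies and no distances, so the terms of the count must be fixed: unless something else is named, barriers are counted from the complex of the two partners and given in electronic energy, in the gas phase, at B3LYP-D3(BJ)/def2-SVP. By bond order is meant the Wiberg bond order in the IAO basis, by charge the IAO charge. Three things remain open: where the transition state lies, how high the barrier is, and how the two ends of the path compare in energy.

Begin with the atoms that must meet. Where do C2 and C4 stand, and N7 and C9, near the start of the stretch in which the bonds change? The point at 1% of the stretch of the path in which the bonds change has an electronic energy at B3LYP-D3(BJ)/def2-SVP in the gas phase of 10.5 kcal/mol above the complex of the two partners, with 2.58 Å for C2-C4 (bond order 0.06), 2.60 Å for N7-C9 (0.05).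

Where, then, does the transition state lie? 31% of the stretch of the path in which the bonds change lies before the transition state. And how far have the bond changes come there? Judged by how far the bond changes have come at the transition state, 27% on average (under 40% early, over 60% late), the transition state is early; the per cent of the stretch says where it lies on the way, which is another measure.

What does that climb cost? For the saddle point the calculation finds an 18.3 kcal/mol barrier in electronic energy above the complex of the two partners at B3LYP-D3(BJ)/def2-SVP in the gas phase. Beside it stands a 20.4 kcal/mol barrier in electronic energy above the complex of the two partners at ωB97M-V/def2-TZVP//B3LYP-D3(BJ)/def2-SVP in the gas phase. The path has a single stage.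

Distrust the drawn ring until the distances are in. What do C2-C4 and N7-C9 show near the close of the stretch? The point at 98% of the stretch of the path in which the bonds change has an electronic energy at B3LYP-D3(BJ)/def2-SVP in the gas phase of 33.1 kcal/mol below the complex of the two partners, with 1.55 Å for C2-C4 (bond order 0.98), 1.57 Å for N7-C9 (0.97). From the point at 98% of that stretch the energy has 11.3 kcal/mol yet to fall to the minimum at the product end of the path. Then comes a reaction energy that comes to -44.4 kcal/mol in electronic energy between the minima at the two ends of the path at B3LYP-D3(BJ)/def2-SVP in the gas phase.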